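Two bonds have to change in `Fc1ccc(cc1)NC(N(Cc1ccc(cc1)[N+](=O)[O-])[C@@H](C)[C:1]([O-:6])=O)=O.c1cc(F)ccc1[CH2:3][Br:4]>>[O-][N+](c1ccc(CN([C@H]([C:1](=O)[O:6][CH2:3]c2ccc(cc2)F)C)C(Nc2ccc(F)cc2)=O)cc1)=O.[Br-:4]`: O6-C3 forms and C3-Br4 breaks. The change drawn is a halide displacement at carbon by a carboxylate. O6 is the negatively charged oxygen of the carboxylate group in the substrate. It sits on C1, which also carries a doubly bonded oxygen and is joined to a stereocentre bearing a methyl group and a nitrogen. That nitrogen carries a benzyl group with a nitro group at the para position, and a carbonyl group whose other side is a second nitrogen, with one hydrogen and a para-fluorophenyl ring. C3, the reacting carbon of the fluorobenzyl bromide, is a methylene carbon with two hydrogens, the bromine and a ring that has fluorine at the para position. As drawn, the negative formal charge stands on O6 on the left and on Br4 on the right, and in the product O6 links C1 and C3 as the single-bonded oxygen of an ester. Four questions are open. How are O6, C3 and Br4 arranged at the saddle point? How far has each bond changed there? Which partner gives up charge? How large is the barrier?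

The fluorobenzyl bromide has a C3-Br4 separation of 1.98 Å at the reactant end. Across the three reacting atoms the calculation has lengths of 1.96 Å for O6-C3 and 2.56 Å for C3-Br4 at the transition state, with an angle O6-C3-Br4 of 168° at the transition state. The ester has O6-C3 of length 1.45 Å at the product end.

On how far each bond has changed, charges and Wiberg bond orders were taken from GFN2-xTB. The computed structure shows a bond order of 0.36 for O6-C3 in the transition structure and a bond order of 0.41 for C3-Br4. C1-O6, drawn as a single bond on both sides, has a bond order of 1.40 for C1-O6.

Which partner gives charge to the other? The substrate has given up charge at the transition state, and the fluorobenzyl bromide has taken up charge at the saddle point.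

Both geometries and energies were obtained with a neural network potential named OrbMol v2. Here, barriers start from the complex of the two partners, as gas-phase free energy (1 atm, 298 K, low modes after Grimme), unless said otherwise. How high is the step? The calculation assigns it an 18.1 kcal/mol barrier. The path started from one starting conformer. The potential approximates ωB97M-V/def2-TZVPD.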